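What am I looking at in this step, atom by atom?

Start with the drawing and with what sits at the reacting atoms: `c1ccc([C:7]#[N+:3][CH2-:8])cc1.C[C:1]#[C:5]c1ccco1>>C[C:1]1=[C:5](c2ccco2)[C:7](c2ccccc2)=[N:3][CH2:8]1`. The step drawn here, read from left to right, is a 1,3-dipolar cycloaddition of a nitrile ylide to an alkyne.

On the left, `[CH2-:8][N+:3]#[C:7]c1ccccc1` is the nitrile ylide. Its reacting chain runs from C7 through N3 to C8. C7 carries a phenyl ring and is joined to N3 by a triple bond. N3 bears a formal positive charge, and C8 is a methylene end with a formal negative charge. C7 and C8 are the two atoms of this molecule that take up new bonds, with N3 between them.

The other molecule on the left, `C[C:1]#[C:5]c1ccco1`, is the alkyne. Its triple bond is C1-C5. C1 carries a methyl group, and C5 carries a furan ring, joined through the ring carbon next to the oxygen.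

On the right stands one molecule, `C[C:1]1=[C:5](c2ccco2)[C:7](c2ccccc2)=[N:3][CH2:8]1`. Two bonds are new in it. C7-C5 forms between the phenyl-bearing carbon of the ylide and the furan-bearing carbon of the alkyne, and C8-C1 forms between the methylene end and the methyl-bearing carbon. C1, C5, C7, N3 and C8 make up a five-membered ring. No pair of atoms bonded on the left comes apart on the right. The formal charges of N3 and C8 are absent from the product. C1-C5, drawn triple on the left, is a double bond in the ring, and the ylide's carbon-nitrogen triple bond likewise stands double there.

In this class two molecules become one; the two reaction energies told here are taken between the separate, relaxed molecules of the two sides, as the product side's energy less the reactant side's; the level is B3LYP-D3(BJ)/def2-SVP in the gas phase, for geometries and harmonic frequencies too. This step's reaction energy: -89.8 kcal/mol in electronic energy, -84.7 kcal/mol with zero-point energy; the correction is +5.1 kcal/mol. The correction is a change in zero-point energy, the energy that every vibration keeps even at absolute zero: one molecule made from two has more vibrations than the two had together. Over all 22,029 computed steps in which two molecules become one, whatever their class, none larger than 28 non-hydrogen atoms, the middle one of the corrections is +4.5 kcal/mol; four in five stay between +3.4 kcal/mol and +5.6 kcal/mol; so a step of no known class is estimated by its electronic reaction energy plus 4.5 kcal/mol, with 1.1 kcal/mol as the margin. That count is mostly of cycloadditions, though, and a whole class of any kind can lie outside its margin. In this one class 296 steps are counted: median correction +5.7 kcal/mol, four fifths of them between +5.4 kcal/mol and +6.4 kcal/mol; this step lies under that range. The finer rule puts the reaction energy with zero-point energy of a further step of the class at its electronic reaction energy plus 5.7 kcal/mol, margin 0.7 kcal/mol, as far as that range reaches from the median; the two margins come from how far the corrections scatter; the error of the level itself is in neither. This step by the coarser rule: -85.3 kcal/mol, against -84.7 kcal/mol from the calculation, a gap of 0.6 kcal/mol, inside that rule's margin of 1.1 kcal/mol. The class's rule yields -89.8 kcal/mol plus 5.7 kcal/mol, that is -84.1 kcal/mol, and leaves 0.6 kcal/mol to the computed -84.7 kcal/mol: inside the class's margin of 0.7 kcal/mol; here the two rules come equally near; a step beyond the end of the class's range that lies nearer the median can still lie inside the class's margin, which is that range's longer side.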